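How does this boron compound shift its allyl group, and what difference does the boat or the chair make at the saddle point?

Let us begin with what the two paths share: the same starting structure and the same bonds. Here is the reaction as drawn: `COC[C:4](=[CH2:3])[CH2:8][B-:7](F)(F)[N+:9](C)=[CH2:1]>>COC[C:4]([CH2:3][CH2:1][N:9](C)[B:7](F)F)=[CH2:8]`. Look at the reactant, `COC[C:4](=[CH2:3])[CH2:8][B-:7](F)(F)[N+:9](C)=[CH2:1]`. B7 bears two fluorine atoms, C8 and N9, and is drawn with a formal negative charge. N9 bears a methyl group and a double bond to the methylene end C1, and is drawn with a formal positive charge. C8 is joined to C4, and C4 has a double bond to the methylene end C3 and also bears the methoxymethyl group. Walk from C1 through N9, B7, C8 and C4 to C3: those are the six atoms of the ring that the reacting atoms form at the transition state.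

Now read the changes off the drawing. C3-C1 forms and C8-B7 breaks. In the same step C4-C8 rises to a double bond, C3-C4 drops to a single bond and N9-C1 drops to a single bond. The product is `COC[C:4]([CH2:3][CH2:1][N:9](C)[B:7](F)F)=[CH2:8]`. There B7 keeps its two fluorine atoms and its bond to N9, C1 is bonded to C3, C8 is a methylene end, and neither N9 nor B7 bears a formal charge.

Where, then, is the fork? Both paths make and break those same bonds, and they go by different names: the allyl shift over the boat and the allyl shift over the chair. At the saddle point of the boat path, the six atoms of the ring lie roughly as in the boat form of cyclohexane; at that of the chair path, roughly as in its chair form.

Three questions are open. How long are the two changing bonds at each transition state? How high is each barrier? And in what do the two transition states differ?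

Take the boat path. Its optimised structure has C3-C1 at 2.12 Å and C8-B7 at 1.89 Å at the transition state of the allyl shift over the boat path. Turn to the chair path, where the computed structure has C3-C1 at 2.08 Å and C8-B7 at 1.78 Å at the transition state of the allyl shift over the chair path.

Now the heights of the two barriers. Unless something else is named, an energy here is an electronic energy at ωB97M-V/def2-TZVP on geometries from B3LYP-D3(BJ)/def2-SVP in the gas phase and a barrier is counted from the reactant at its lowest located minimum. Set side by side in the calculation, from the allyl shift over the boat path to the allyl shift over the chair path the barrier in electronic energy above the reactant at its lowest located minimum at ωB97M-V/def2-TZVP//B3LYP-D3(BJ)/def2-SVP in the gas phase goes down by 10.0 kcal/mol, from 17.3 kcal/mol to 7.3 kcal/mol. The allyl shift over the chair path is favoured over the allyl shift over the boat path, of the paths computed. Beside these stands a second computed pair, in which the barrier in electronic energy above the reactant at its lowest located minimum at B3LYP-D3(BJ)/def2-SVP in the gas phase on the allyl shift over the boat path, 13.1 kcal/mol, is higher than that on the allyl shift over the chair path, 3.9 kcal/mol. How does each path end? In the calculation, the reaction energy in electronic energy between the reactant and the product, each at its lowest located minimum at ωB97M-V/def2-TZVP//B3LYP-D3(BJ)/def2-SVP in the gas phase on the allyl shift over the boat path, -22.3 kcal/mol, is higher than that on the allyl shift over the chair path, -23.6 kcal/mol.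

Now the transition states themselves, one bond at a time, with a word on the measure: bond orders are Wiberg bond orders in the IAO basis, at B3LYP-D3(BJ)/def2-SVP. On the forming bond, C3-C1 at the transition state of the allyl shift over the boat path, 2.12 Å, is longer than that bond at the transition state of the allyl shift over the chair path, 2.08 Å. In bond order, the share of its change in bond order that C3-C1 has made at the transition state of the allyl shift over the boat path, 44%, and that at the transition state of the allyl shift over the chair path, 41%, are about the same. Then the breaking bond, where C8-B7 at the transition state of the allyl shift over the chair path, 1.78 Å, is shorter than that bond at the transition state of the allyl shift over the boat path, 1.89 Å. In bond order, the share of its change in bond order that C8-B7 has made at the transition state of the allyl shift over the boat path, 37%, is larger than that at the transition state of the allyl shift over the chair path, 24%.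

Where does each transition state stand on its own path? The transition state of the allyl shift over the boat path is central, and the transition state of the allyl shift over the chair path is early. And how do the two bonds stand within the chair path? C3-C1 is further along than C8-B7 at the transition state of the allyl shift over the chair path.

Does the barrier go along with the C8-B7 distance at the transition state?

In this pair the lower barrier in electronic energy above the reactant at its lowest located minimum at ωB97M-V/def2-TZVP//B3LYP-D3(BJ)/def2-SVP in the gas phase goes with the shorter C8-B7 distance at the transition state.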